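Follow the step below along its path, and state where the transition state lies and how high the barrier stands.

At the reactant end of the path stands `CO[B:8](OC)[CH2:4][C:9](c1cccc([N+](=O)[O-])c1)=[O:3]`. Boron B8 carries two methoxy groups and is joined to the methylene carbon C4, which gives boron three neighbours: two oxygens and one carbon. C4 is joined to the carbonyl carbon C9, and C9 carries the double bond to oxygen O3. The same carbon C9 also bears a benzene ring with a nitro group in the meta position. Oxygen O3 has a single neighbour here, C9.

The drawn product is `CO[B:8](OC)[O:3][C:9](c1cccc([N+](=O)[O-])c1)=[CH2:4]`. In this structure B8 has three oxygen neighbours, with O3 among them, and O3 has two neighbours, C9 and B8. C4 is now a methylene end, still with its two hydrogens, and it is doubly bonded to C9. The two methoxy groups stay on boron in both drawings, and the ring with its nitro group stays on C9.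

The step drawn here, read from left to right, is a 1,3-shift of boron from carbon to oxygen in an alpha-boryl ketone.

Comparing the two drawings, B8-O3 forms and B8-C4 breaks. In the same drawings, C4-C9 rises to a double bond and C9-O3 drops to a single bond. Two things remain open at this stage: the place of the transition state on the path, and its height.

Unless something else is named, an energy here is an electronic energy at B3LYP-D3(BJ)/def2-SVP in the gas phase, and a barrier is counted from the minimum at the reactant end of the path. In the same way, bond orders are Wiberg bond orders in the IAO basis and charges are IAO charges. The path has a single stage.

Where does the transition state lie? The transition state comes at 36% of the stretch of the path in which the bonds change.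

How far have the bond changes come there? Judged by how far the bond changes have come at the transition state, 52% on average (under 40% early, over 60% late), the transition state is central; the per cent of the stretch says where it lies on the way, which is another measure.

How high is the barrier? The calculation finds a barrier of 30.3 kcal/mol in electronic energy above the minimum at the reactant end of the path at B3LYP-D3(BJ)/def2-SVP in the gas phase. Beside it stands a barrier of 27.5 kcal/mol in electronic energy above the minimum at the reactant end of the path at ωB97M-V/def2-TZVP//B3LYP-D3(BJ)/def2-SVP in the gas phase.

The atom to look at on the far side of the transition state is B8, with its distances to O3 and C4. At 50% of the stretch of the path in which the bonds change the electronic energy at B3LYP-D3(BJ)/def2-SVP in the gas phase is 22.2 kcal/mol above the minimum at the reactant end of the path, with B8-O3 at 1.47 Å (bond order 0.82), B8-C4 at 2.16 Å (0.18). Boron B8 and the same two partners are the atoms to read once again: at 100% of that stretch the energy is 0.9 kcal/mol, with B8-O3 at 1.40 Å (bond order 0.95), B8-C4 at 2.76 Å (0.01).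

At 100% of that stretch the path is not yet at its end: the energy there lies 10.2 kcal/mol above the minimum at the product end of the path. Over the whole step the calculation gives a reaction energy in electronic energy between the minima at the two ends of the path at B3LYP-D3(BJ)/def2-SVP in the gas phase that comes to -9.3 kcal/mol.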